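In the reactant `C/[CH:6]=[C:8](/O)[N:2]=[CH2:7]` four atoms lie in a row: the methylene carbon C7, the nitrogen N2, the carbon C8 and the carbon C6. C7 is doubly bonded to N2 and carries two hydrogens. N2 is singly bonded to C8, which bears a hydroxyl group and is doubly bonded to C6. C6 carries one hydrogen and a methyl group. The product `C[C@H:6]1[CH2:7][N:2]=[C:8]1O` contains the same four atoms, now joined into a four-membered ring with the hydroxyl group still on C8 and the methyl group still on C6, which has become a stereocentre.

Reading one drawing against the other gives the bond changes. C6-C7 forms, and this is the only new bond. C8-C6 drops to a single bond, C8-N2 rises to a double bond, and C7-N2 drops to a single bond. No bond breaks outright, and no atom outside the chain takes part. At the saddle point the reacting atoms form a ring of four atoms. The saddle point and the minima on both sides of it were optimised at B3LYP-D3(BJ)/def2-SVP in the gas phase.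

How high is the barrier of this ring closure, and what energy separates the two ends of the path? A convention comes before the numbers: unless something else is named, an energy here is an electronic energy at B3LYP-D3(BJ)/def2-SVP in the gas phase, and a barrier is counted from the minimum at the reactant end of the path. For the closure the calculation finds a barrier of 36.9 kcal/mol in electronic energy above the minimum at the reactant end of the path at B3LYP-D3(BJ)/def2-SVP in the gas phase. Between reactant and product lies a -4.5 kcal/mol reaction energy in electronic energy between the minima at the two ends of the path at B3LYP-D3(BJ)/def2-SVP in the gas phase.

What do other levels give on the same set of optimised structures? The level nearest in name comes next, and it yields a barrier of 36.9 kcal/mol in electronic energy above the minimum at the reactant end of the path at B3LYP/def2-SVP//B3LYP-D3(BJ)/def2-SVP in the gas phase. As for the shift, set against B3LYP-D3(BJ)/def2-SVP, B3LYP/def2-SVP//B3LYP-D3(BJ)/def2-SVP moves the barrier, counted from the minimum at the reactant end of the path, by 0.1 kcal/mol, which counts as about the same, both in electronic energy in the gas phase. The reaction energy appears here as a -4.9 kcal/mol reaction energy in electronic energy between the minima at the two ends of the path at B3LYP/def2-SVP//B3LYP-D3(BJ)/def2-SVP in the gas phase.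

The next level in the series returns a barrier of 38.3 kcal/mol in electronic energy above the minimum at the reactant end of the path at M06-2X/def2-TZVP//B3LYP-D3(BJ)/def2-SVP in the gas phase. In the comparison, set against B3LYP-D3(BJ)/def2-SVP, M06-2X/def2-TZVP//B3LYP-D3(BJ)/def2-SVP raises the barrier, counted from the minimum at the reactant end of the path, by 1.4 kcal/mol, both in electronic energy in the gas phase. With it goes a -6.9 kcal/mol reaction energy in electronic energy between the minima at the two ends of the path at M06-2X/def2-TZVP//B3LYP-D3(BJ)/def2-SVP in the gas phase.

The remaining level assigns the step a barrier of 36.6 kcal/mol in electronic energy above the minimum at the reactant end of the path at ωB97M-V/def2-TZVP//B3LYP-D3(BJ)/def2-SVP in the gas phase. The two ends of the path are separated by a -8.9 kcal/mol reaction energy in electronic energy between the minima at the two ends of the path at ωB97M-V/def2-TZVP//B3LYP-D3(BJ)/def2-SVP in the gas phase. For the barrier, set against B3LYP-D3(BJ)/def2-SVP, ωB97M-V/def2-TZVP//B3LYP-D3(BJ)/def2-SVP moves the barrier, counted from the minimum at the reactant end of the path, by 0.3 kcal/mol, which counts as about the same, both in electronic energy in the gas phase.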